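`c1ccc(CSC[C:6](c2c[nH]c3ccccc23)=[O:2])cc1.[RuH:4]<-1<-2<-3<-4<-56(<-[cH]7[c]1([cH]2[c]5([cH]3[c]47C)C)C)<-[NH2:5]CC[N]6S(=O)(C)=O`

How high is the barrier when a ruthenium hydride reduces an indolyl ketone? The drawing pairs a ketone, whose carbon C6 bears an indole ring and a benzylthiomethyl group, with a ruthenium hydride complex: `c1ccc(CSC[C:6](c2c[nH]c3ccccc23)=[O:2])cc1.[RuH:4]<-1<-2<-3<-4<-56(<-[cH]7[c]1([cH]2[c]5([cH]3[c]47C)C)C)<-[NH2:5]CC[N]6S(=O)(C)=O>>c1ccc(CSC[C@H:6](c2c[nH]c3ccccc23)[OH:2])cc1.[Ru:4]<-1<-2<-3<-4<-56(<-[c]7([cH]5[c]1(C)[cH]4[c]3([cH]27)C)C)[N](CC[NH:5]6)S(C)(=O)=O`. The drawing shows a transfer of two hydrogens, one from ruthenium and one from nitrogen, to a carbonyl group. By the drawing, C6-H4 and O2-H5 form while Ru4-H4 and N5-H5 break. The neural network potential OrbMol v2 produced both geometries and energies. The ligands on Ru4 at the start include mesitylene and a mesylated ethylenediamine. Ru4 holds the hydride H4 and is bonded to N5, which carries H5, while the second nitrogen bears the sulfonyl group. The two drawn molecules lie together as one complex at the start and at the end. In the arrangement computed, the aromatic ring on C6 points away from the ring ligand of Ru4.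

The forecaster saw the structures, the type of step, the method and a remark on the start, but no number. The forecaster pictured the hydride H4 passing to C6 while the acidic proton H5 on N5 went to O2, in one concerted but asynchronous ring-shaped motion with the hydride leading. It reasoned that the mesyl group drew electron density from the metal, which weakened the hydride's push a little but made H5 more acidic and helped to stabilise the unsaturated metal product. It judged the strain from the mesitylene ring to be modest and placed the main penalty in the substrate, where the indole ring donated strongly into the carbonyl and made C6 a poor electrophile, with only mild activation from the sulfur-bearing methylene. It expected a moderate barrier, above that of a simple aryl ketone, counted from a start already stabilised as a hydrogen-bonded complex. The forecaster further reasoned that the deactivated carbonyl implied a somewhat late saddle point, with C6-H4 still well stretched and Ru4-H4 only a little beyond its starting length. It judged the end to be mildly uphill, as the metal-hydride bond and the carbonyl conjugation were lost and an unsaturated metal centre remained, held by a hydrogen bond from the alcohol to nitrogen.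

OrbMol v2 aims to copy ωB97M-V/def2-TZVPD; a small network taught at that level on similar steps corrected the electronic energies. Zero-point energy is left out of the electronic energies, and a hydrogen moves in this step. The zero is the starting minimum, in gas-phase electronic energy. The step passes through a saddle point 20.9 kcal/mol above the start. One conformer and arrangement of the partners was followed, and a lower one is not ruled out. On the barrier the forecaster offered 12.0 kcal/mol, which is 8.9 kcal/mol too low. Counted from the start, the final form is 9.2 kcal/mol higher, leaving 11.7 kcal/mol for the reverse step. For end minus start the guess came to 5.0 kcal/mol, 4.2 kcal/mol too low.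

The geometry of the transfer comes next. At the transition state the hydride lies nearer to carbon than to the metal but still bridges both, and the proton is on the move. C6-H4 is 1.22 Å at the saddle point, and Ru4-H4 is 1.94 Å at the saddle. For C6-H4 at the saddle point the forecast came to 1.47 Å, 0.25 Å too long. The guess for Ru4-H4 at the saddle, 1.74 Å, turned out 0.20 Å too short. At the transition state O2-H5 measures 1.41 Å, and at the saddle point N5-H5 reads 1.13 Å. At the transition state O2-C6 comes to 1.33 Å, and Ru4-N5 measures 2.10 Å at the saddle. The angle Ru4-H4-C6 measures 152° in the transition structure, and the angle N5-H5-O2 measures 165° in the transition state. The path runs through to the alcohol, and it is less sure that no ion pair, with the hydride alone moved, lies on the way behind a saddle point of its own. No bond lengths are given for the start and the end, as too few were checked. The earlier and later steps of the cycle were not computed.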